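`C=CC[N+:6](=[CH2:3])[O-:2].CC[C:4]#[C:7]C`

What does this step do to its atoms, and how do its two reaction energies stand to one another?

The ring in which the bonds change has five atoms, O2, N6, C3, C7 and C4, and the step as drawn is `C=CC[N+:6](=[CH2:3])[O-:2].CC[C:4]#[C:7]C>>C=CC[N:6]1[CH2:3][C:7](C)=[C:4](CC)[O:2]1`.

As drawn, from left to right, this step is a 1,3-dipolar cycloaddition of a nitrone to an alkyne.

On the left stand two molecules. One is the nitrone `C=CC[N+:6](=[CH2:3])[O-:2]`: N6 carries a formal positive charge and an allyl group, O2 carries a formal negative charge, and C3 is a methylene end joined to N6 by a double bond. The other is the internal alkyne `C[C:7]#[C:4]CC`, whose triple bond C7-C4 has a methyl group on C7 and an ethyl group on C4, with no hydrogen on either carbon. On the right stands one molecule, the ring compound `C=CC[N:6]1[CH2:3][C:7](C)=[C:4](CC)[O:2]1`, in which N6 and O2 carry no formal charge.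

Two bonds are new on the product side: C3-C7, from the methylene end to the carbon with the methyl group, and O2-C4, from the oxygen to the carbon with the ethyl group. No drawn bond is gone outright. C3-N6 drops to a single bond, and C7-C4 drops to a double bond.

In this class two molecules become one; the level is B3LYP-D3(BJ)/def2-SVP in the gas phase, for geometries and harmonic frequencies too; both reaction energies are taken between the separate, relaxed molecules of the two sides, the reactant side's energy being taken off the product side's; each species counts as an ideal gas at 1 atm, 298.15 K. This step has an electronic reaction energy of -49.9 kcal/mol; in free energy it stands at -30.2 kcal/mol: a correction of +19.7 kcal/mol. The entropy term alone comes to +17.0 kcal/mol: the product is one molecule where two moved and turned freely, and that motion is now vibration; beside the entropy term stands +2.7 kcal/mol of zero-point energy and thermal enthalpy. For the 22,021 computed steps of whatever class in which two molecules become one, the largest with 28 non-hydrogen atoms, around a median of +18.1 kcal/mol, four in five of the corrections lie from +16.1 kcal/mol to +19.7 kcal/mol; where no class is known, add 18.1 kcal/mol to the electronic reaction energy and keep a margin of 2.0 kcal/mol. The margin is too narrow for some kinds of joining, though, whose correction is only about 15 kcal/mol. Set apart as this class, 422 counted steps show a median correction of +16.9 kcal/mol, with +15.4 kcal/mol to +18.3 kcal/mol for four in five; this step's own correction lies over that range. The reaction energy in free energy of a further step of this class is estimated by its electronic reaction energy plus 16.9 kcal/mol, the margin being 1.5 kcal/mol, as far as that range reaches from the median; the margins told here describe the correction's spread, not the reaction energy's accuracy. On this step the coarser rule gives -31.8 kcal/mol against -30.2 kcal/mol computed: 1.6 kcal/mol apart, inside the coarser rule's margin of 2.0 kcal/mol. By the class's median, -49.9 kcal/mol plus 16.9 kcal/mol, the estimate for this step is -33.0 kcal/mol: a gap of 2.8 kcal/mol to the computed -30.2 kcal/mol, outside the class's margin of 1.5 kcal/mol; of the two the rule by the count of molecules lands nearer.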